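`[CH:7]#[N+:9][O-:4].CC[C:1](C)=[S:2]`

Note to self: start from the ring. Five atoms make up the ring in which the bonds change: C7, N9, O4, C1 and S2. The reaction as drawn:

`[CH:7]#[N+:9][O-:4].CC[C:1](C)=[S:2]>>CC[C@@:1]1(C)[O:4][N:9]=[CH:7][S:2]1`

As drawn, from left to right, this step is a 1,3-dipolar cycloaddition of a nitrile oxide to a thiocarbonyl group.

On the left stands the nitrile oxide `[CH:7]#[N+:9][O-:4]`. C7 carries one hydrogen and is drawn with a triple bond to N9. N9 carries the positive formal charge and O4 the negative one. Beside it stands the thiocarbonyl partner `CC[C:1](C)=[S:2]`. C1 carries a methyl group and an ethyl group and is double-bonded to S2.

Now the bookkeeping. The chain of C7, N9 and O4 has C7 and O4 as its two ends, and the thiocarbonyl group offers S2 and C1. The drawing pairs C7 with S2 and O4 with C1. Two bonds form: C7-S2 and O4-C1. S2-C1 drops to a single bond. C7-N9 is drawn triple on the left and double on the right, while N9-O4 is drawn single on both sides. In the drawn product `CC[C@@:1]1(C)[O:4][N:9]=[CH:7][S:2]1`, O4 stands between C1 and N9, and S2 stands between C1 and C7. C1 therefore carries oxygen, sulfur, the methyl group and the ethyl group, and C7 keeps its hydrogen. The product has no formal charges left.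

Two conventions for these notes. Bond orders are Wiberg bond orders in the IAO basis. What follows is electronic energy at B3LYP-D3(BJ)/def2-SVP in the gas phase wherever nothing else is named, with each barrier counted from the complex of the two partners.

Now follow the path, keeping two pairs of atoms in view: C7 with S2, and O4 with C1. 3% into the stretch of the path in which the bonds change, the electronic energy at B3LYP-D3(BJ)/def2-SVP in the gas phase stands at 4.3 kcal/mol above the complex of the two partners; C7-S2 is 2.81 Å long (bond order 0.06), O4-C1 is 2.60 Å long (0.06).

Where does the transition state lie? The transition state lies at 31% of the stretch of the path in which the bonds change.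

How high is that saddle point? The calculation finds a barrier in electronic energy above the complex of the two partners at B3LYP-D3(BJ)/def2-SVP in the gas phase that comes to 7.9 kcal/mol, and beside it stands a barrier in electronic energy above the complex of the two partners at ωB97M-V/def2-TZVP//B3LYP-D3(BJ)/def2-SVP in the gas phase that comes to 10.3 kcal/mol.

How far have the bond changes come at that saddle point? Judged by how far the bond changes have come at the transition state, 23% on average (under 40% early, over 60% late), the transition state is early; the per cent of the stretch says where it lies on the way, which is another measure.

Along the path the bonds change in one stage.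

Back to the same two pairs of atoms on the far side of the saddle point, C7 with S2 and O4 with C1. 52% into the stretch of the path in which the bonds change, the electronic energy at B3LYP-D3(BJ)/def2-SVP in the gas phase stands at 2.8 kcal/mol above the complex of the two partners; C7-S2 is 2.21 Å long (bond order 0.59), O4-C1 is 2.16 Å long (0.40).

At 52% of that stretch the path is not yet at its end: the energy there lies 38.1 kcal/mol above the minimum at the product end of the path. The step as a whole comes with a -35.3 kcal/mol reaction energy in electronic energy between the minima at the two ends of the path at B3LYP-D3(BJ)/def2-SVP in the gas phase. On the same geometries the more reliable ωB97M-V/def2-TZVP puts this step's reaction energy about 6 kcal/mol lower than B3LYP-D3(BJ)/def2-SVP does, which would make it about -41 kcal/mol.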